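Problem. An end methyl group adds across the carbon-nitrogen double bond of a small cumulene: `N#CN(N)C[CH3:1].O=[C:5]=[NH:2]>>N#CN(N)C[CH2:1][C:5](=O)[NH2:2]`. How high is the barrier of this step, and how long are C1-C5, N2-H1 and C1-H1 at the transition state? The convention for the answer: the level is B3LYP-D3/TZVP in the gas phase and the energies are given in electronic energy, unless something else is named; a barrier is counted from the separate reactants, each as the data set optimised it on its own. Bond orders and charges are ours, at B3LYP-D3(BJ)/def2-SVP on the geometries of the RGD1 data set; the energies are that set's own, at B3LYP-D3/TZVP; the set assigned the saddle point to this reaction with a trained classifier, and it reports no path followed from it at a DFT level.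

Solution. Begin with the drawn structures. The first reactant, `[CH3:1]CN(N)C#N`, carries an ethyl group on a nitrogen that also bears an amino group and a cyano group; C1 is the methyl carbon of that ethyl group and H1 is one of its hydrogens. The second reactant, `[NH:2]=[C:5]=O`, has C5 as its middle carbon, doubly bonded to oxygen on one side and to N2 on the other. In the product, `N#CN(N)C[CH2:1][C:5]([NH2:2])=O`, C1 is attached to C5 and the former H1 is attached to N2, and a primary amide stands at the end of the chain. Comparing the two sides, C1-C5 forms, N2-H1 forms and C1-H1 breaks. C5-N2 drops to a single bond. The four atoms C1, H1, N2 and C5 make up a ring of four at the saddle point.

What would one expect from the structures alone? The forecaster reasoned that the methyl carbon has no lone pair and no unsaturation to help it. It thought that the cyano-bearing nitrogen unit could offer no help to C1 either. The forecaster judged the electrophilic middle carbon to be the one helpful feature, but it reasoned that the hydrogen would reach N2 with poor overlap in so small a ring. It argued that a strong bond to hydrogen would be given up with nothing to compensate, so the climb was expected to be among the most demanding for an uncatalysed single-step addition. For the geometry, the forecaster pictured the new carbon-carbon contact as long, since it thought that bonding to the electrophilic carbon would run in front; that inference is mistaken, as a forming bond that is further along is shorter. The hydrogen was expected to sit roughly in the middle between its old and new partners.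

Now the height of the climb. The calculation gives a barrier of 70.6 kcal/mol in electronic energy at B3LYP-D3/TZVP in the gas phase (above the separate reactants, each as the data set optimised it on its own). On this barrier: the blind forecast of 65.0 kcal/mol for the barrier in electronic energy at B3LYP-D3/TZVP in the gas phase (above the separate reactants, each as the data set optimised it on its own) lies 5.6 kcal/mol under the calculated value. For the balance between the two sides the calculation gives a reaction energy in electronic energy at B3LYP-D3/TZVP in the gas phase (between the molecules of the two sides, each as the data set optimised it on its own) that comes to -15.7 kcal/mol. The way back from the amide has a reverse barrier in electronic energy at B3LYP-D3/TZVP in the gas phase (above the product as the data set optimised it on its own) that comes to 86.4 kcal/mol.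

Next, the shape of the four-membered ring. The saddle point shows C1-C5 at 2.01 Å and N2-H1 at 1.32 Å and C1-H1 at 1.37 Å at the transition state. On the carbon-carbon contact: the forecast of 2.10 Å for C1-C5 is 0.09 Å longer than the calculated value and counts as a hit. On the hydrogen and its new partner: the forecast of 1.35 Å for N2-H1 is 0.03 Å longer than the calculated value and counts as a hit.

How far has each bond changed in this one picture? A word on the measures: the charges are IAO charges and the bond orders are of Wiberg's kind, in the IAO basis, at B3LYP-D3(BJ)/def2-SVP on the data set's geometries. On the two forming bonds: C1-C5 has made 43% of its change in bond order at the transition state, and N2-H1 has made 41% of its change in bond order. On the breaking bond: C1-H1 has made 64% of its change in bond order. Set side by side, at the transition state, C1-H1 is further along than C1-C5, and C1-C5 and N2-H1 are about equally far along at the transition state. By these bond orders, the guess that bonding to the electrophilic carbon would run in front did not hold. The former double bond appears as C5-N2 with a bond order of 1.54 at the transition state. On the position of the saddle point between the two sides: this is a central transition state.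

Where does the charge sit in the ring? The calculation puts -0.48 e on C1 at the transition state, 0.31 e on H1 and -0.55 e on N2. The middle carbon of the cumulene carries 0.50 e on C5.

Answer: a barrier of 70.6 kcal/mol in electronic energy at B3LYP-D3/TZVP in the gas phase (above the separate reactants, each as the data set optimised it on its own); C1-C5 at 2.01 Å and N2-H1 at 1.32 Å and C1-H1 at 1.37 Å at the transition state.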